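I begin at the reactant end of the path, with the structure as drawn, and I write the step down: `CN(C)C(=O)c1ccc(-[c:3]2[n:5][s:2][c:4](=O)[o:6]2)o1>>CN(C)C(=O)c1ccc([C:3]#[N+:5][S-:2])o1.O=[C:4]=[O:6]`. The step drawn here, read from left to right, is a loss of carbon dioxide from a 1,3,4-oxathiazol-2-one to a nitrile sulfide.

I read the left side. One molecule stands there, and two stand on the right. A furan ring carries two groups, on the two carbons flanking its oxygen: the dimethylamide group on one, a five-membered heterocycle on the other. I walk that heterocycle atom by atom. C3 bears the furan and is joined to N5 and O6. N5 is joined to S2. S2 is joined to C4. C4 carries the carbonyl oxygen and is joined to O6, and that closes the ring.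

Now the changes as drawn. Two bonds break, C3-O6 and S2-C4. Cutting both takes C4, O6 and the carbonyl oxygen away as one molecule, carbon dioxide. C4-O6 rises to a double bond in it. C3, N5 and S2 stay on the furan as a chain. On the right, C3-N5 is drawn as a triple bond, N5 has a positive formal charge and S2 a negative one. The furan ring and the dimethylamide group are drawn alike on both sides. That settles the reading, and I move on to the path.

I need a footing for the numbers. The level is B3LYP-D3(BJ)/def2-SVP in the gas phase and the energies are given in electronic energy, unless something else is named; a barrier is counted from the minimum at the reactant end of the path. Bond orders are Wiberg bond orders in the IAO basis.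

On the climb I keep my eye on C3-O6 and S2-C4, and at 24% of the stretch of the path in which the bonds change the electronic energy at B3LYP-D3(BJ)/def2-SVP in the gas phase is 23.7 kcal/mol above the minimum at the reactant end of the path, with C3-O6 at 1.70 Å (bond order 0.70), S2-C4 at 2.02 Å (0.79). The path has a single stage.

Where does the transition state lie? The transition state comes at 51% of the stretch of the path in which the bonds change.

How do C3-O6 and S2-C4 stand at that point? At 51% of the stretch of the path in which the bonds change the electronic energy at B3LYP-D3(BJ)/def2-SVP in the gas phase is 35.9 kcal/mol above the minimum at the reactant end of the path, with C3-O6 at 2.02 Å (bond order 0.28), S2-C4 at 2.24 Å (0.49).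

How far have the two breaking bonds come in bond order there? The two breaking bonds have made 63% of their change in bond order at the transition state, on average: by that measure (under 40% early, over 60% late) it is late; where it lies on the way, in per cent of the stretch, is another measure.

How high is the barrier? The climb comes out as a 35.9 kcal/mol barrier in electronic energy above the minimum at the reactant end of the path at B3LYP-D3(BJ)/def2-SVP in the gas phase, beside a 44.4 kcal/mol barrier in electronic energy above the minimum at the reactant end of the path at ωB97M-V/def2-TZVP//B3LYP-D3(BJ)/def2-SVP in the gas phase.

Beyond the transition state I look at C3-O6 and S2-C4 once more, and at 73% of the stretch of the path in which the bonds change the electronic energy at B3LYP-D3(BJ)/def2-SVP in the gas phase is 30.4 kcal/mol above the minimum at the reactant end of the path, with C3-O6 at 2.24 Å (bond order 0.08), S2-C4 at 2.45 Å (0.26). At 73% of that stretch the path is not yet at its end: the energy there lies 22.3 kcal/mol above the minimum at the product end of the path. The calculation gives an 8.1 kcal/mol reaction energy in electronic energy between the minima at the two ends of the path at B3LYP-D3(BJ)/def2-SVP in the gas phase. On the same geometries the more reliable ωB97M-V/def2-TZVP gives this step a reaction energy of +18.2 kcal/mol.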